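`COc1cc([C:1](CCc2ccncc2)=[O:2])cc(OC)c1OC.[MnH:5]<-1<-2(<-[C-]#[O+])(<-[C-]#[O+])<-[P:6](CC[NH:7]1CC[P:4]2(C(C)C)C(C)C)(C(C)C)C(C)C`

On both sides of this step the aryl ring with its methoxy groups, the chain ending in a nitrogen-containing aromatic ring, the N7-H7 bond and the ligand frame on Mn5 all remain in place. The step reads as follows: `COc1cc([C:1](CCc2ccncc2)=[O:2])cc(OC)c1OC.[MnH:5]<-1<-2(<-[C-]#[O+])(<-[C-]#[O+])<-[P:6](CC[NH:7]1CC[P:4]2(C(C)C)C(C)C)(C(C)C)C(C)C>>COc1cc([C@H:1](CCc2ccncc2)[O-:2])cc(OC)c1OC.[Mn+:5]<-1<-2(<-[C-]#[O+])(<-[C-]#[O+])<-[P:4](C(C)C)(CC[NH:7]2CC[P:6]1(C(C)C)C(C)C)C(C)C`. The drawing shows a hydride transfer from manganese to a carbonyl carbon, which gives an ion pair. At the start Mn5 carries two carbon monoxide ligands and an amine pincer with two diisopropylphosphino arms, and H5 is bonded to the metal as well. The neural network potential OrbMol v2 yielded energies and coordinates. At the start the two molecules make up a single complex. As the drawing has it, C1-H5 forms, and Mn5-H5 breaks. The complex was taken as a singlet throughout.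

The forecaster was given the drawing, the kind of step, the method and a note on the starting form, but no number. The forecaster judged that the carbon monoxide trans to H5 competed strongly for metal electron density and weakened the Mn5-H5 bond, while the phosphine arms and the amine donor kept the metal rich and ready to deliver H5. It reasoned that N7-H7 was well placed to hydrogen-bond to O2 as charge built there, easing both the saddle point and the end point. Against this it counted the ketone as a poor acceptor, with the para methoxy group donating into the carbonyl and conjugation lost as C1 pyramidalised, and it gave the chain and the isopropyl groups little weight. It judged charge separation in the gas phase costly, with nothing to screen the cation and the alkoxide, yet reasoned that the tight contact recovered much of that cost. The forecaster expected a moderately uphill step. It also reasoned that an uphill step placed the saddle point somewhat late, with Mn5-H5 stretched and C1-H5 still well short of a full bond.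

OrbMol v2 was fitted to ωB97M-V/def2-TZVPD, and a small network trained at this level on similar steps corrected its electronic energies. Zero-point energy is not part of the electronic energies, and a hydrogen moves in this step. The measure is gas-phase electronic energy, from the first minimum. The path crosses a saddle point 10.2 kcal/mol above the start. Only one starting conformer and arrangement of the partners was followed. The guess for the barrier, 14.0 kcal/mol, proved 3.8 kcal/mol too high. The step ends 5.2 kcal/mol above its start, and the profile holds an activation barrier of 5.0 kcal/mol for the way back. The guess of 7.0 kcal/mol for end minus start proved 1.8 kcal/mol too high.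

In the drawn end, C1 carries the aryl ring, the chain, O2 and the former H5, while the metal carries a positive charge and keeps its carbonyl ligands and its pincer. The step ends at an ion pair, in which O2 is held by H7 on N7. Though it is not drawn, at the end H5 is still held by Mn5 as well.

No bond lengths are given for the start and the end, as too few were checked. At the saddle point C1-H5 reads 1.65 Å. The guess for C1-H5 in the transition state, 1.58 Å, turned out 0.07 Å too short. Mn5-H5 is 1.76 Å in the transition structure, and the angle Mn5-H5-C1 measures 150° in the transition structure. For Mn5-H5 in the transition structure the forecast was 1.80 Å, 0.04 Å too long. At the transition state O2···H7 stands at 1.72 Å, and N7-H7 measures 1.03 Å at the saddle. O2-C1 is 1.25 Å in the transition structure. Within the pincer, at the saddle point Mn5-N7 comes to 2.13 Å, while at the transition state Mn5-P4 comes to 2.27 Å. Mn5-P6 is 2.31 Å at the transition state.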